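Which bonds have to be made and which broken, and between which atoms? Read the reaction as drawn: `O=c1o[cH:1][c:8](-c2ccccc2)[cH:9][cH:6]1.CO[C:4]#[CH:3]>>CO[C:4]1=[CH:3][C@H:1]2OC(=O)[C@@H:6]1[CH:9]=[C:8]2c1ccccc1`. As drawn, from left to right, this step is a Diels-Alder reaction of a 2-pyrone with an alkyne.

Two bonds form, C6-C4 and C1-C3, and no bond breaks; every other change is a change of bond order. Where do you find these atoms? The pyrone `O=c1o[cH:1][c:8](-c2ccccc2)[cH:9][cH:6]1` is a six-membered ring of five carbons and one oxygen. Going round it from the ring oxygen, you pass C1, C8, C9 and C6, and then the carbonyl carbon, which is bonded back to that oxygen. C1 carries a hydrogen and is bonded to the ring oxygen. C6 carries a hydrogen and is bonded to the carbonyl carbon. C8 carries the phenyl group, and C9 a hydrogen. Draw the ring with alternating bonds, and C8-C1 and C6-C9 are its carbon-carbon double bonds. The partner `CO[C:4]#[CH:3]` is an alkyne: C4 carries a methoxy group, C3 carries a hydrogen, and C4-C3 is the triple bond.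

Which end of the alkyne bonds to which carbon of the ring? C4, with its methoxy group, bonds to C6, next to the carbonyl carbon. C3 bonds to C1, next to the ring oxygen. C8-C1 drops to a single bond, and C6-C9 drops to a single bond. C9-C8 rises to a double bond, and C4-C3 drops to a double bond.

What is new in the product? It is a bicycle with C1 and C6 as bridgeheads, each bearing one hydrogen, and three bridges join them: C3 and C4, C8 and C9, and the ring oxygen with the carbonyl carbon.

Both barriers count from the separated molecules, at B3LYP-D3(BJ)/def2-SVP in the gas phase, with geometries and harmonic frequencies of that level; in this class two molecules meet at the saddle point. Zero-point energy is what a molecule's vibrations keep at absolute zero; a barrier takes in its change from starting point to saddle point. A correction of +0.6 kcal/mol leads from 16.8 kcal/mol in electronic energy to 17.4 kcal/mol with zero-point energy. Four in five of 157 counted reactions of the class show a correction from +0.5 kcal/mol to +1.0 kcal/mol, median +0.7 kcal/mol. Among these reactions a correction of +0.7 kcal/mol brought the electronic barrier to the one with zero-point energy, within a margin of 0.3 kcal/mol, in at least four cases in five. Here: 17.5 kcal/mol by the sum, 17.4 kcal/mol by the calculation: 0.1 kcal/mol apart, inside the margin.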